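The forecaster thought, on seeing the structures, that this would be a costly fragmentation tied to two hydrogen transfers. I follow that line before I look at any result.

I read the drawing. Partner A is `[CH2:3]=[N:4][NH:6]N`, which bears C3, N4, N6 and H6, and partner B is `C[CH:2](C)[CH2:10][NH2:9]`, which bears C2, H9, N9 and C10. In partner B the isopropyl carbon C2 is joined to the methylene carbon C10, and C10 carries the amine nitrogen N9 with H9. In partner A the methylene carbon C3 is double-bonded to N4, and N4 is joined to N6, which carries H6 and a terminal amino group. Now the changes. C2-C10 breaks. N6-H6 breaks and C2-H6 forms, which gives propane. N9-H9 breaks and H9-N4 forms. The atoms C10 and N9 end up in the product `C=N`. The atoms C3, N4 and N6 end up in the product `[CH2-]NN=[NH2+]`, drawn with a negative carbon and a positive terminal nitrogen.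

Next, the forecaster's argument. The forecaster reasoned that a plain saturated carbon-carbon single bond would have to be cut with nothing nearby to help. It thought that the negative carbon in the product would find only weak support from the neighbouring nitrogen. The forecaster judged that neither the methyl groups, nor the simple amine, nor the unsubstituted nitrogen chain would offer assistance. It expected a barrier above that of ordinary hydrogen transfers. The forecaster assumed that the products would lie high above the complex, so that the transition state should look like them. It pictured the carbon-carbon bond largely gone, and it expected H6 to be on its way to C2. It also expected N9-H9 to be stretched as H9 moves toward N4. Its guess for the position was a late transition state.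

Now I go through the calculation, one item at a time. I begin with geometry. I take the bond that makes propane. The optimised saddle point has a C2-H6 distance of 1.30 Å at the transition state, set against a C2-H6 distance of 1.10 Å at the product end of the path. For this contact, the blind forecast of 1.45 Å for C2-H6 at the transition state was 0.15 Å too long, which counts as a hit. The hydrogen comes from N6, and the same structure shows an N6-H6 distance of 1.46 Å. The carbon-carbon bond comes next. It starts from a C2-C10 distance of 1.54 Å at the reactant end of the path and the saddle point has a C2-C10 distance of 2.30 Å at the transition state.

I move to the other hydrogen. The amine bond begins with an N9-H9 distance of 1.02 Å at the reactant end of the path, and at the saddle point I find an N9-H9 distance of 1.07 Å at the transition state. The forecast of 1.25 Å for N9-H9 was 0.18 Å too long. Its target is still distant, with an H9-N4 distance of 1.70 Å.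

How far has each bond come? I need a convention here: charges are IAO charges and bond orders are Wiberg bond orders in the IAO basis, at B3LYP-D3(BJ)/def2-SVP. On the propane side, C2-C10 has made 71% of its change in bond order at the transition state, and C2-H6 has made 53% of its change in bond order. On the side of H9, N9-H9 has made 22% of its change in bond order, and H9-N4 has made 19% of its change in bond order. As for sequence, along the path N9-H9 lags behind C2-C10. Over the whole set, on average the several forming and breaking bonds stand at 45% of their change in bond order at the transition state. On the place of the saddle point along the path, the blind forecast that the transition state would be late does not hold: this is a central transition state.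

One question is left. How high is it? The convention for energies: barriers are counted from the complex of the two partners; unless something else is named they are given in electronic energy, in the gas phase, at M06-2X/def2-TZVP//B3LYP-D3(BJ)/def2-SVP. The reaction as a whole comes with a reaction energy of 37.2 kcal/mol in electronic energy between the minima at the two ends of the path at M06-2X/def2-TZVP//B3LYP-D3(BJ)/def2-SVP in the gas phase. The climb to the saddle point is a barrier in electronic energy above the complex of the two partners at M06-2X/def2-TZVP//B3LYP-D3(BJ)/def2-SVP in the gas phase that comes to 79.4 kcal/mol. Regarding that height, the blind forecast of 60.0 kcal/mol for the barrier in electronic energy above the complex of the two partners at M06-2X/def2-TZVP//B3LYP-D3(BJ)/def2-SVP in the gas phase was 19.4 kcal/mol too low.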